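Bonds to make in `CC(=O)[CH:6]=[N+:7]=[N-:4].CO[C:5](C)=[CH2:2]>>CO[C@:5]1(C)[N:4]=[N:7][C@H:6](C(C)=O)[CH2:2]1`: C6-C2 and N4-C5. The step drawn here, read from left to right, is a 1,3-dipolar cycloaddition of a diazo compound to an alkene. What breaks is one link of each of two double bonds: C6-N7 drops to a single bond and C2-C5 drops to a single bond, and both pairs of atoms stay joined on the product side. The left-hand partner, `CC(=O)[CH:6]=[N+:7]=[N-:4]`, is the diazo compound: C6 carries one hydrogen and an acetyl group and is double-bonded to N7, which bears the formal plus charge, while the terminal N4 bears the formal minus charge. The other partner, `[CH2:2]=[C:5](C)OC`, is the alkene: C2 is its methylene end, and C5 carries a methoxy group and a methyl group. The product, `CO[C@@:5]1(C)[CH2:2][C@@H:6](C(C)=O)[N:7]=[N:4]1`, is a neutral ring of five atoms, running C5, N4, N7, C6, C2 and back to C5, with a double bond between the two nitrogens. In that ring C2 is a methylene linking C5 and C6. C5 ends up with the methoxy group, the methyl group, C2 and N4 on it, and C6 with its hydrogen, the acetyl group, N7 and C2. The drawing fixes the configuration at both C5 and C6.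

Electronic energies in the gas phase are used throughout; reaction energies are differences between the separate, relaxed molecules of the two sides; both levels are run on one set of geometries, from B3LYP-D3(BJ)/def2-SVP. This step's reaction energy reads -24.1 kcal/mol at B3LYP-D3(BJ)/def2-SVP and -18.6 kcal/mol at B3LYP-D3(BJ)/def2-TZVP: the reaction energy shifts by +5.5 kcal/mol. For this class (719 counted steps), the shift has a median of +4.7 kcal/mol, eight of ten from +3.8 kcal/mol to +6.3 kcal/mol; among those counted, this step lies inside that span. For a further step in this class, add 4.7 kcal/mol to the value at B3LYP-D3(BJ)/def2-SVP, and the result estimates its reaction energy at B3LYP-D3(BJ)/def2-TZVP, with a margin of 1.6 kcal/mol (how far the span above reaches from its median); it is the shift's spread that the margin measures: how near either level comes to the true value is another matter. Applied to this step, the rule turns -24.1 kcal/mol into -19.4 kcal/mol (plus 4.7 kcal/mol); at B3LYP-D3(BJ)/def2-TZVP the calculation gives -18.6 kcal/mol; the difference, 0.8 kcal/mol, is inside the margin. For steps of this kind the more reliable ωB97M-V/def2-TZVP puts the reaction energy about 11 kcal/mol lower than B3LYP-D3(BJ)/def2-TZVP does, which would make it about -30 kcal/mol for this step.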